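What the forecaster could see was the two drawn molecules, the product, the list of bonds that change, and the method that was going to be applied. What it could not see was any energy, any distance, any bond order. The starting materials are `Br/[CH:5]=[CH:8]/[CH:7]=[CH2:6]` and `CNC(=O)[CH:3]=[CH2:2]`, and the product is `CNC(=O)[C@@H:3]1[C@@H:5](Br)[CH:8]=[CH:7][CH2:6][CH2:2]1`. To fix the names, partner A is `[CH2:6]=[CH:7]/[CH:8]=[CH:5]/Br`, which bears C5, C6, C7 and C8, and partner B is `[CH2:2]=[CH:3]C(=O)NC`, which bears C2 and C3. On the drawings, C6-C2 forms and C5-C3 forms, and a six-membered carbon ring results. C6-C7 drops to a single bond, C8-C5 drops to a single bond, C2-C3 drops to a single bond, and C7-C8 rises to a double bond. C5 carries the bromine and C3 carries the amide group, so the two substituents end up on neighbouring ring carbons. At the saddle point the reacting atoms make a ring of six atoms, in the exo arrangement, with the amide carbonyl group s-cis to the C2-C3 double bond.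

The forecaster reasoned that bromine pushes only weakly on the four-carbon chain, so that C6 would be the more nucleophilic end of it. It reasoned that C2 should be the more electrophilic carbon of the other alkene. From that pairing it expected C6-C2 to be the tighter of the two contacts at the saddle point. C5-C3 was expected to stay longer, since the forecaster thought that bromine and the amide group would keep those two carbons apart. For the height of the climb, the forecaster argued that an amide should pull less than an ester or an aldehyde would. It also assumed that the exo approach would forgo any extra contact with the carbonyl group. The forecaster concluded that the barrier should lie in the middle of the range for thermal cycloadditions of this kind. With both contacts expected to be long, the forecaster judged that the transition state would be early.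

Now to the optimised saddle point, one contact at a time. The geometry has C6-C2 measuring 2.09 Å at the transition state. On this contact, the forecast of 2.12 Å for C6-C2 is 0.03 Å longer than the calculated value and counts as a hit. The other pair of carbons appears as C5-C3 measuring 2.45 Å. The forecast of 2.50 Å for C5-C3 is 0.05 Å longer than the calculated value and counts as a hit. For scale, the finished ring has C6-C2 measuring 1.53 Å at the product end of the path and C5-C3 measuring 1.54 Å.

Distances are one way to look at the saddle point, and the electron count in each bond is another. A word on definitions: bond orders are Wiberg bond orders in the IAO basis and charges are IAO charges, at B3LYP-D3(BJ)/def2-SVP. The two new contacts come out as C6-C2 with a bond order of 0.44 at the transition state and C5-C3 with a bond order of 0.27. Among the bonds of the old pi systems, the calculation finds C6-C7 with a bond order of 1.46, C8-C5 with a bond order of 1.54 and C2-C3 with a bond order of 1.48. The middle bond of partner A shows up as C7-C8 with a bond order of 1.36. Put as a share of the whole journey, the two forming bonds have made 35% of their change in bond order on average. As to where the saddle point stands on the way, the blind forecast that the transition state would be early holds: this is an early transition state.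

That leaves the energies, and they need a convention: the level is ωB97M-V/def2-TZVP//B3LYP-D3(BJ)/def2-SVP in the gas phase and the energies are given in electronic energy, unless something else is named; a barrier is counted from the separated molecules. The ring closure as a whole comes with a reaction energy of -49.8 kcal/mol in electronic energy between the separate, relaxed molecules of the two sides at ωB97M-V/def2-TZVP//B3LYP-D3(BJ)/def2-SVP in the gas phase. The cost of reaching the saddle point can be split between the two molecules at the level of the geometry. In that split, the 18.1 kcal/mol of electronic energy to distort partner A, the 9.5 kcal/mol of electronic energy to distort partner B and the electronic interaction energy of -19.6 kcal/mol between them add up to the barrier of 8.0 kcal/mol in electronic energy above the separated molecules at B3LYP-D3(BJ)/def2-SVP in the gas phase. With the energy refined on the same geometry, the climb is a 15.3 kcal/mol barrier in electronic energy above the separated molecules at ωB97M-V/def2-TZVP//B3LYP-D3(BJ)/def2-SVP in the gas phase. Regarding this height, the blind forecast of 20.5 kcal/mol for the barrier in electronic energy above the separated molecules at ωB97M-V/def2-TZVP//B3LYP-D3(BJ)/def2-SVP in the gas phase lies 5.2 kcal/mol over the calculated value.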